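`FC(F)(F)c1ccc[c:7](=[O:6])[nH:3]1.[OH2:4]`

Look at the ring with me before anything else. You have a six-membered ring that holds one nitrogen, N3, and N3 carries the hydrogen H3. On one side of N3 sits C7, and C7 carries O6, drawn as a carbonyl oxygen with a double bond. On the other side of N3 sits the ring carbon that bears the trifluoromethyl group. The second molecule is one water, and the atoms you want from it are O4 and its hydrogen H4. Here is the step as drawn: `FC(F)(F)c1ccc[c:7](=[O:6])[nH:3]1.[OH2:4]>>FC(F)(F)c1ccc[c:7]([OH:6])[n:3]1.[OH2:4]`. The step drawn here, read from left to right, is a tautomerisation by a 1,3-proton shift over one relay molecule.

Now compare the two sides, atom by atom, and you can list the changes yourself. On the left H3 sits on N3; on the right it sits on O4, so H3-N3 breaks and H3-O4 forms. On the left H4 sits on O4; on the right it sits on O6, so O4-H4 breaks and O6-H4 forms. Two bonds form and two break. In the drawing C7-O6 drops to a single bond, and O6 is a hydroxyl oxygen on the ring. The oxygen O4 stands in a water molecule on both sides, carrying a different hydrogen on the right.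

You need two conventions now. Unless something else is named, an energy here is an electronic energy at B3LYP-D3(BJ)/ma-def2-SVP (with p functions on hydrogen) in a conductor-like polarizable continuum model of water, and a barrier is counted from the complex of the two partners; the geometries were optimised in that medium too. By bond order is meant the Wiberg bond order in the IAO basis.

Along the path, watch H3-N3, H3-O4, O4-H4 and O6-H4. The point at 7% of the stretch of the path in which the bonds change has an electronic energy at B3LYP-D3(BJ)/ma-def2-SVP (with p functions on hydrogen) in a conductor-like polarizable continuum model of water of 1.6 kcal/mol above the complex of the two partners, with 1.69 Å for H3-O4 (bond order 0.12), 1.67 Å for O6-H4 (0.14), 1.04 Å for H3-N3 (0.76), 0.99 Å for O4-H4 (0.73).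

Where does the transition state lie? The transition state lies at 50% of the stretch of the path in which the bonds change. How high is it? The calculation finds a barrier above the complex of the two partners, in electronic energy at B3LYP-D3(BJ)/ma-def2-SVP (with p functions on hydrogen) in a conductor-like polarizable continuum model of water that comes to 13.2 kcal/mol. Beside it stands a barrier above the complex of the two partners, in electronic energy at ωB97M-V/def2-TZVP//B3LYP-D3(BJ)/ma-def2-SVP (with p functions on hydrogen) in a conductor-like polarizable continuum model of water that comes to 14.3 kcal/mol.

Now take the hydrogen H4, which passes from one oxygen to the other. Do O6-H4 and O4-H4 change together, or one after the other? Along the path O6-H4 and O4-H4 change together. Of the two bonds that break, which has come further at the transition state? At the transition state, H3-N3 is further along than O4-H4. And of H3-O4 and O6-H4, the two that form? At the transition state, H3-O4 is further along than O6-H4.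

Now read the four bonds by their labels once more: H3-O4, O6-H4, H3-N3 and O4-H4. The point at 50% of the stretch of the path in which the bonds change has an electronic energy at B3LYP-D3(BJ)/ma-def2-SVP (with p functions on hydrogen) in a conductor-like polarizable continuum model of water of 13.2 kcal/mol above the complex of the two partners, with 1.16 Å for H3-O4 (bond order 0.47), 1.34 Å for O6-H4 (0.34), 1.36 Å for H3-N3 (0.40), 1.13 Å for O4-H4 (0.53). At 50% of that stretch the path is not yet at its end: the energy there lies 12.5 kcal/mol above the minimum at the product end of the path. The step as a whole comes out with a reaction energy between the minima at the two ends of the path, in electronic energy at B3LYP-D3(BJ)/ma-def2-SVP (with p functions on hydrogen) in a conductor-like polarizable continuum model of water that comes to 0.7 kcal/mol.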